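`C/[N+:9]([CH2-:2])=[CH:7]/[C:6](C)=O.NC(=O)[CH:1]=[CH2:4]`

Each molecule on the left side carries one carbonyl group at a reacting atom. In the ylide, C7 bears one hydrogen and the acetyl group, whose carbonyl carbon is C6; C2 is a methylene end, and N9, between them, bears a methyl group. In the alkene, C1 bears one hydrogen and the carbamoyl group, and C4 is a methylene end. The reaction as drawn is `C/[N+:9]([CH2-:2])=[CH:7]/[C:6](C)=O.NC(=O)[CH:1]=[CH2:4]>>C[N:9]1[CH2:2][C@@H:1](C(N)=O)[CH2:4][C@H:7]1[C:6](C)=O`. The step drawn here, read from left to right, is a 1,3-dipolar cycloaddition of an azomethine ylide to an alkene. The ylide is drawn with a formal positive charge on N9, a formal negative charge on C2 and a double bond from N9 to C7; the alkene is neutral, with its double bond between C1 and C4. The right side holds one neutral molecule, a five-membered nitrogen ring. The ring runs through N9, C2, C1, C4 and C7. Two bonds are new on the product side: C7-C4 forms and C2-C1 forms. C4-C1 drops to a single bond, the link from N9 to C7 is drawn single, and both formal charges are gone. No connection drawn on the left is missing on the right. C1 and C7 are drawn as stereocentres in the product.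

Only the level of the energy changes: the geometries are those of B3LYP-D3(BJ)/def2-SVP; by reaction energy is meant the difference between the separate, relaxed molecules of the two sides; all energies are electronic energies in the gas phase. This step's reaction energy is -54.8 kcal/mol at B3LYP-D3(BJ)/def2-SVP and -46.7 kcal/mol at B3LYP-D3(BJ)/def2-TZVP; the shift is +8.1 kcal/mol. For this class (449 counted steps), the shift has a median of +6.7 kcal/mol, eight of ten from +5.9 kcal/mol to +8.0 kcal/mol; among those counted, this step lies over that span. For a further step in this class, the reaction energy at B3LYP-D3(BJ)/def2-TZVP is estimated as the one at B3LYP-D3(BJ)/def2-SVP plus 6.7 kcal/mol, usually to within 1.3 kcal/mol (how far the span above reaches from its median); it is the shift's spread that the margin measures: how near either level comes to the true value is another matter. Applied to this step, the rule turns -54.8 kcal/mol into -48.1 kcal/mol (plus 6.7 kcal/mol), against -46.7 kcal/mol at B3LYP-D3(BJ)/def2-TZVP; the difference, 1.4 kcal/mol, is outside the margin.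

How often such an estimate holds was counted on some computed cases of the class; for further cases it may hold less often.

For steps of this kind the more reliable ωB97M-V/def2-TZVP puts the reaction energy about 14 kcal/mol lower than B3LYP-D3(BJ)/def2-TZVP does, which would make it about -61 kcal/mol for this step.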